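A ring nitrogen with a formal positive charge, double-bonded to a carbon outside the ring that has a formal negative charge and one hydrogen: that is what catches my eye in `[H]/[C-:4]=[N+:5]1/NC[CH2:6]1>>C1N[N:5]=[CH:4][CH2:6]1`. The class of this step gathers steps that start from one molecule, drawn from a public data set and recomputed at one level, in each of which, as here, a carbon-carbon bond forms and a carbon-nitrogen bond breaks. For the class it counts which bonds change and which of them share an atom, nothing else in the molecule; no member has more than 10 non-hydrogen atoms.

In the labels, C4 is that outside carbon and N5 the charged ring nitrogen. N5 has three neighbours: C4, C6 and the ring's second nitrogen, which bears one hydrogen. C6 is a methylene carbon, bonded to N5 and to a second methylene group, and that group closes the ring onto the second nitrogen. The reactant's ring has four members, two nitrogens bonded to each other and two carbons bonded to each other. C6 is the atom common to both bond changes: C6-C4 forms and C6-N5 breaks. The product has a five-membered ring and carries no formal charges. In it C4 bears C6, its hydrogen and the double bond to N5, while N5 is neutral and bonded to C4 and the second nitrogen.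

The two barriers told here count from the minimum at the reactant end of the path; in this class one molecule passes through the saddle point; all at B3LYP-D3(BJ)/def2-SVP in the gas phase, the geometries and harmonic frequencies too. The energy that vibrations keep at absolute zero, the zero-point energy, differs between starting point and saddle point: that difference is added to the electronic barrier. This step has an electronic barrier of 50.5 kcal/mol; with zero-point energy it stands at 48.9 kcal/mol: a correction of -1.6 kcal/mol. In the 135 steps counted for this class the median correction is -1.7 kcal/mol, four in five from -2.8 kcal/mol to -1.0 kcal/mol; this step's correction lies inside that range. To estimate a further step of this class, take 1.7 kcal/mol off its electronic barrier and expect to be within 1.1 kcal/mol, as for at least four in five counted steps. On this step the rule predicts 48.8 kcal/mol, the calculation finds 48.9 kcal/mol, 0.1 kcal/mol away, inside the margin.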